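`CC(=O)c1ccc([C:4](=O)[O:9]/[CH:2]=[CH:6]\[C:5](C)=[O:1])cc1>>CC(=O)c1ccc([C:4](=O)[O:1]/[C:5](C)=[CH:6]\[CH:2]=[O:9])cc1`

`C[C:5](=[O:1])/[CH:6]=[CH:2]\[O:9][C:4](=O)C1CC1>>C/[C:5]([O:1][C:4](=O)C1CC1)=[CH:6]/[CH:2]=[O:9]`

As drawn, from left to right, either reaction is a 1,5-shift of an acyl group between the two oxygens of an enol ester of a 1,3-dicarbonyl compound.

The single change between the two structures is the group on C4: a 4-acetylphenyl group in the 4-acetylphenyl member, a cyclopropyl group in the cyclopropyl member. Everything else in the two drawings is shared. Each reactant is an enol ester. C4 is the ester carbonyl carbon, tied through O9 to the vinyl carbon C2; C2 is double-bonded to C6, and C6 carries the acetyl unit made of C5, its methyl group and its ketone oxygen O1.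

Same bond changes for both: O1-C4 forms and O9-C4 breaks, so the acyl group passes from one oxygen to the other. Along the chain between those oxygens, O1-C5 drops to a single bond, C5-C6 rises to a double bond, C6-C2 drops to a single bond and C2-O9 rises to a double bond.

Where the varied group sits: bonded directly to C4, the carbon that changes its oxygen partner. The cyclopropyl member has a three-membered carbon ring there. The 4-acetylphenyl member has a six-membered benzene ring there, with an acetyl group para to the point of attachment; that acetyl group stands unchanged across the arrow.

Each product is again an enol ester, with the acyl group on O1, the methyl group on C5 and an aldehyde at C2, with O9 as its oxygen.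

No structure is optimised anew for either level: the geometries are those of B3LYP-D3(BJ)/def2-SVP; either member's barrier starts from the reactant at its lowest located minimum; the barriers are told in electronic energy, in the gas phase; no lower barrier is named where the two lie within 1.0 kcal/mol.

At B3LYP-D3(BJ)/def2-SVP the barrier is 18.9 kcal/mol for the 4-acetylphenyl member and 17.2 kcal/mol for the cyclopropyl member; the gap is 1.7 kcal/mol, and the lower barrier is the cyclopropyl member's.

At B3LYP-D3(BJ)/def2-TZVP the calculation gives 18.8 kcal/mol for the 4-acetylphenyl member and 18.0 kcal/mol for the cyclopropyl member; at 0.8 kcal/mol apart the two are too close to call.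

From B3LYP-D3(BJ)/def2-SVP to B3LYP-D3(BJ)/def2-TZVP the 4-acetylphenyl member's barrier moves by -0.1 kcal/mol and the cyclopropyl member's by +0.8 kcal/mol; the gap between the two, counted as the cyclopropyl member's barrier less the 4-acetylphenyl member's, changes from -1.7 kcal/mol to -0.8 kcal/mol, by 0.9 kcal/mol.

Over 311 counted pairs, made of 235 reactions of this class, the median size of a barrier's move is 0.3 kcal/mol, that of a gap's move 0.3 kcal/mol; 0.7 kcal/mol or less holds for eight of ten gaps; 175 of the pairs have a gap that is called at B3LYP-D3(BJ)/def2-SVP: at B3LYP-D3(BJ)/def2-TZVP the order is kept in 144 of these, turned round in none and too close to call in 31; this pair is one of those counted.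

With a further pair of the class in view, the estimate of the gap at B3LYP-D3(BJ)/def2-TZVP is the gap at B3LYP-D3(BJ)/def2-SVP, to within 0.7 kcal/mol in eight cases of ten; the barriers themselves move no further in this class: 0.3 kcal/mol in the median against 0.3 kcal/mol; these numbers are on the change of level alone, not on how true either level is.

This pair's gap moves by 0.9 kcal/mol, beyond the 0.7 kcal/mol that eight of ten keep; and the order that is called at B3LYP-D3(BJ)/def2-SVP cannot be called at B3LYP-D3(BJ)/def2-TZVP.

How often such an estimate holds was counted on some computed cases of the class; for further cases it may hold less often.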